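The question is how high the barrier of this step is, and what that number means when one saddle point can be quoted in several kinds of energy. In the reaction `C[C:7](/[CH:4]=[N:3]/c1ccc(Cl)cc1)=[N+:8]=[N-:2]>>C[c:7]1[cH:4][n:3](-c2ccc(Cl)cc2)[n:2][n:8]1`, the reactant's C7 carries a methyl group and the diazo group, with N8 bonded to C7 and N2 at the end of the chain. C7 is also bonded to C4, the imine carbon, and the imine nitrogen N3 bears a para-chlorophenyl group. The step drawn here, read from left to right, is a ring closure of an alpha-diazoimine to a 1,2,3-triazole. The product `C[c:7]1[cH:4][n:3](-c2ccc(Cl)cc2)[n:2][n:8]1` holds a five-membered ring with three nitrogen atoms. N3-N2 forms between the imine nitrogen and the end of the diazo group.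

The forecaster reasoned that the diazo unit and the imine supply six electrons over five atoms, so that the closure should pass through a single cyclic transition state. It reasoned that the methyl group should raise the charge on N2 and make N2 a better attacker of N3, but it probably mistook the roles, since in such closures it is usually the lone pair of N3 that attacks N2. The forecaster expected the drawn orientation of the imine to bring N3 near N2, and it expected little conformational cost on top of the electronic barrier. For the energy of the whole step, the forecaster reasoned that a high-energy diazo compound should turn into a stable aromatic triazole with a new sigma bond, and that the step should run strongly downhill.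

Unless something else is named, an energy here is an electronic energy at ωB97M-V/def2-TZVP on geometries from B3LYP-D3(BJ)/def2-SVP in the gas phase, and a barrier is counted from the minimum at the reactant end of the path. For the closure itself, the calculation gives a barrier in electronic energy above the minimum at the reactant end of the path at ωB97M-V/def2-TZVP//B3LYP-D3(BJ)/def2-SVP in the gas phase that comes to 9.0 kcal/mol. The blind forecast of 11.0 kcal/mol for the barrier in electronic energy above the minimum at the reactant end of the path at ωB97M-V/def2-TZVP//B3LYP-D3(BJ)/def2-SVP in the gas phase came out 2.0 kcal/mol too high, which counts as a hit.

The kinds of energy come next, starting from this bare electronic figure. Zero-point energy is the next term, and with it the step has a barrier in electronic energy with zero-point energy above the minimum at the reactant end of the path at ωB97M-V/def2-TZVP//B3LYP-D3(BJ)/def2-SVP in the gas phase that comes to 8.7 kcal/mol. The same saddle point then shows a barrier in enthalpy above the minimum at the reactant end of the path at ωB97M-V/def2-TZVP//B3LYP-D3(BJ)/def2-SVP in the gas phase that comes to 8.1 kcal/mol. Free energy with harmonic modes brings a barrier in free energy (harmonic, 1 atm) above the minimum at the reactant end of the path at ωB97M-V/def2-TZVP//B3LYP-D3(BJ)/def2-SVP in the gas phase that comes to 9.6 kcal/mol. The treatment of low modes after Grimme places the entropy of each vibration between that of a harmonic oscillator and that of a free rotor, closer to the rotor the softer the vibration, while zero-point energy and enthalpy stay harmonic. Under that treatment the step has a barrier in free energy (low modes after Grimme, 1 atm) above the minimum at the reactant end of the path at ωB97M-V/def2-TZVP//B3LYP-D3(BJ)/def2-SVP in the gas phase that comes to 9.4 kcal/mol. The standard state comes last, and the harmonic treatment now yields a barrier in free energy (harmonic, 1 M) above the minimum at the reactant end of the path at ωB97M-V/def2-TZVP//B3LYP-D3(BJ)/def2-SVP in the gas phase that comes to 9.6 kcal/mol. With the low modes after Grimme, the same change of standard state yields a barrier in free energy (low modes after Grimme, 1 M) above the minimum at the reactant end of the path at ωB97M-V/def2-TZVP//B3LYP-D3(BJ)/def2-SVP in the gas phase that comes to 9.4 kcal/mol.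

The closure shows a reaction energy of -20.5 kcal/mol in electronic energy between the minima at the two ends of the path at B3LYP-D3(BJ)/def2-SVP in the gas phase. The step also has a reaction energy of -25.5 kcal/mol in electronic energy between the minima at the two ends of the path at ωB97M-V/def2-TZVP//B3LYP-D3(BJ)/def2-SVP in the gas phase. On the energy of the whole step, the blind forecast of -28.0 kcal/mol for the reaction energy in electronic energy between the minima at the two ends of the path at ωB97M-V/def2-TZVP//B3LYP-D3(BJ)/def2-SVP in the gas phase came out 2.5 kcal/mol too low.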